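Where does the hydrogen sit at the saddle point of this step? Start from the drawing: `[CH2:1]=[O+:5][O-:4].N#CC1([OH:3])CCCC1>>N#CC1([O:3][CH2:1][O:5][OH:4])CCCC1`. The step drawn here, read from left to right, is an addition of the O-H bond of a single water or alcohol molecule across a carbonyl oxide, computed in the gas phase. Partner A is `[CH2:1]=[O+:5][O-:4]`, which bears C1, O4 and O5, and partner B is `N#CC1([OH:3])CCCC1`, which bears H3 and O3.

Note to self, what is on each side. In partner A, C1 is a methylene end, double-bonded to O5, which carries the positive formal charge, and O5 is joined to O4, which carries the negative one. In partner B, O3 belongs to a hydroxyl group on a five-membered carbon ring, and the same ring carbon also bears the cyano group. Now the bookkeeping. Two bonds form, C1-O3 and O4-H3, and O3-H3 breaks. C1-O5 drops to a single bond. H3 moves from O3 to O4, and the product carries a chain running from O3 through C1 and O5 to O4, with H3 at its end. No drawn bond changes at the cyano group or in the ring.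

Open points: how stretched is each of these bonds at the saddle point, do the two bonds to H3 move in step, and does the path pause anywhere? Also, which pair of frontier orbitals across the two partners is the closer one?

Take the orbitals up front: the gap from the HOMO of partner B to the LUMO of partner A at B3LYP-D3(BJ)/def2-SVP, 5.7 eV, is smaller than the gap from the HOMO of partner A to the LUMO of partner B at B3LYP-D3(BJ)/def2-SVP, 7.1 eV.

On to the geometry. The optimised structure has C1-O3 at 2.03 Å and O4-H3 at 1.41 Å and O3-H3 at 1.10 Å at the transition state. For scale, the ends of the path have O3-H3 at 0.99 Å at the reactant end of the path, C1-O3 at 1.40 Å at the product end of the path and O4-H3 at 0.97 Å.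

Lengths alone leave the bonding open, so bond orders next. By bond order is meant the Wiberg bond order in the IAO basis, by charge the IAO charge, at B3LYP-D3(BJ)/def2-SVP. H3 sits between O3 and O4, with O3-H3 with a bond order of 0.58 at the transition state and O4-H3 with a bond order of 0.30. At the carbon, the bond order of C1-O3 at the transition state, 0.33, and that of O4-H3, 0.30, are about the same. The drawn double bond of partner A appears as C1-O5 with a bond order of 1.45 at the transition state.

How far has each bond come? C1-O3 has made 33% of its change in bond order. For the two bonds to H3, O4-H3 has made 23% of its change in bond order, and O3-H3 has made 22% of its change in bond order. O4-H3 and O3-H3 are about equally far along at the transition state, and along the path O4-H3 and O3-H3 change together. On the question of a pause, the path runs in one stage. Placing the saddle point between the two ends, the three forming and breaking bonds have made 26% of their change in bond order on average at the transition state, and the transition state is early.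

What does reaching it cost? Unless something else is named, barriers are counted from the complex of the two partners and given in electronic energy with zero-point energy, in the gas phase, at PBE0-D3(BJ)/def2-SVP//B3LYP-D3(BJ)/def2-SVP. The calculation gives a barrier of 7.1 kcal/mol in electronic energy with zero-point energy above the complex of the two partners at PBE0-D3(BJ)/def2-SVP//B3LYP-D3(BJ)/def2-SVP in the gas phase. The step closes with a reaction energy that comes to -36.2 kcal/mol in electronic energy with zero-point energy between the minima at the two ends of the path at PBE0-D3(BJ)/def2-SVP//B3LYP-D3(BJ)/def2-SVP in the gas phase.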